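Let us start with what the forecaster could see, and what not. On the board stand the two molecules and the two products, the list of bonds that change, the method and the medium. No energy, no length and no charge from any calculation was available. To fix the names: partner A is `[BH3-:3][NH3+:8]`, which bears H8, B3, N8 and H3, and partner B is `[CH:5](=[N:4]\c1ncco1)/c1ccccc1`, which bears N4 and C5.

Reading the drawn structures is free to all of us. H3 sits on B3, and H8 sits on N8. In the products the former H3 is bonded to C5 and the former H8 to N4. B3-H3 breaks and H8-N8 breaks, while H3-C5 forms and H8-N4 forms. The imine bond C5-N4 drops to a single bond. The two products are `BN` and `c1ccc([CH2:5][NH:4]c2ncco2)cc1`. C5 carries the phenyl ring, and N4 carries the oxazolyl ring.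

Now the reasoning. The forecaster pictured both hydrogens crossing in one cyclic passage of B3, H3, C5, N4, H8 and N8. It reasoned that the phenyl group should make C5 a good acceptor for the hydridic hydrogen, so that this transfer would run ahead. The forecaster argued that the oxazolyl ring would draw electron density off N4, so that the proton would lag. On the geometry, the forecaster expected H3 to be fairly close to C5, while H8 was expected to remain further from N4. For the height of the climb, the forecaster thought that an imine activated toward the hydride should keep the cost down, but that the rigid ring and the bending at boron would still demand a middling price. The forecaster judged the hydride transfer to be roughly midway and the proton transfer less advanced, and it reasoned that the saddle point should therefore be called central.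

We turn to the optimised saddle point, and we begin with geometry. On the carbon side the calculation places H3-C5 at 1.40 Å at the transition state, on the way to H3-C5 at 1.11 Å at the product end of the path. The blind forecast of 1.40 Å for H3-C5 at the transition state is exactly the calculated value and counts as a hit. On the nitrogen side we find H8-N4 at 1.47 Å. For this distance, the forecast of 1.55 Å for H8-N4 is 0.08 Å longer than the calculated value and counts as a hit. The two bonds that partner A gives up stand as B3-H3 at 1.39 Å and H8-N8 at 1.15 Å.

How far has each bond come? One convention is needed here: charges are IAO charges and bond orders are Wiberg bond orders in the IAO basis, at B3LYP-D3(BJ)/def2-SVP. At boron, B3-H3 stands at 50% of its change in bond order at the transition state, and at carbon, H3-C5 stands at 46% of its change in bond order. For the proton, H8-N8 stands at 32% of its change in bond order, and H8-N4 stands at 32% of its change in bond order. Over all of them, the four forming and breaking bonds have made 40% of their change in bond order on average. On where the saddle point sits, the blind forecast that the transition state would be central does not hold: the saddle point is early.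

That leaves the energy, and again we write the convention on the board: barriers are counted from the complex of the two partners; unless something else is named they are given in electronic energy, in the gas phase, at ωB97M-V/def2-TZVP//B3LYP-D3(BJ)/def2-SVP. Counted from the free molecules, the 22.0 kcal/mol of electronic energy to distort partner A, the 15.5 kcal/mol of electronic energy to distort partner B and the electronic interaction energy of -34.2 kcal/mol between them add up to the barrier of 3.3 kcal/mol in electronic energy above the separated molecules at B3LYP-D3(BJ)/def2-SVP in the gas phase. From the complex, the computed climb is a barrier of 17.5 kcal/mol in electronic energy above the complex of the two partners at ωB97M-V/def2-TZVP//B3LYP-D3(BJ)/def2-SVP in the gas phase. Set against that number, the blind forecast of 22.0 kcal/mol for the barrier in electronic energy above the complex of the two partners at ωB97M-V/def2-TZVP//B3LYP-D3(BJ)/def2-SVP in the gas phase lies 4.5 kcal/mol over the calculated value.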